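`CCCC[c:5]1[n:9][n:3][n:6](C)[n:7]1`

Two bonds of the ring have to break in this step, C5-N9 and N6-N3. No atoms that start apart become bonded. The bonds C5-N7 and N3-N9 stay, and the products as drawn carry a triple bond at each of them. For the propyl member the whole step is `CCCC[c:5]1[n:9][n:3][n:6](C)[n:7]1>>CCCC[C:5]#[N+:7][N-:6]C.[N:9]#[N:3]`. N3 and N9 leave as dinitrogen, `N#N`, and the open chain that remains keeps C5, N7 and N6, with the methyl group on N6.

The two members share this reacting core, labels included, and differ at one place. C5 carries a methylene group in both. On that methylene stands a propyl group in `CCCC[c:5]1[n:9][n:3][n:6](C)[n:7]1` and a trifluoromethyl group in `C[n:6]1[n:3][n:9][c:5](CC(F)(F)F)[n:7]1`. The methylene carbon neighbours C5, a reacting atom, and changes none of its own bonds; the varied group stands one atom beyond that carbon. What does a change at this distance do to the barrier? Does it reach the two breaking bonds at the transition state? Does it reach the energy of the products?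

For all the energies in this discussion, energies are given in electronic energy at ωB97M-V/def2-TZVP//B3LYP-D3(BJ)/def2-SVP in the gas phase, unless something else is named, and a barrier is counted from the reactant at its lowest located minimum. Set side by side, from the propyl member to the trifluoromethyl member the barrier in electronic energy above the reactant at its lowest located minimum at ωB97M-V/def2-TZVP//B3LYP-D3(BJ)/def2-SVP in the gas phase goes up by 1.5 kcal/mol, from 50.9 kcal/mol to 52.4 kcal/mol.

Now the transition state of each member. The question goes to C5-N9, the breaking bond at the carbon that carries the methylene. Then it goes to N6-N3, whose atoms carry no bond to C5. How far has each of them come, and how evenly do the two change? Bond orders are Wiberg bond orders in the IAO basis, at B3LYP-D3(BJ)/def2-SVP. In the calculation, the two members are about the same in the mean share of their change in bond order that the two breaking bonds have made, the share of its change in bond order that C5-N9 has made, the share of its change in bond order that N6-N3 has made and the synchronicity, all at the transition state. As for the position on the path, the transition state is late in both members.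

Where does the step end? The two members give dinitrogen and the open chains `CCCCC#[N+][N-]C` and `C[N-][N+]#CCC(F)(F)F`. For this end of the step, the reaction energy in electronic energy between the separate, relaxed molecules of the two sides at ωB97M-V/def2-TZVP//B3LYP-D3(BJ)/def2-SVP in the gas phase for the propyl member, 28.0 kcal/mol, and that for the trifluoromethyl member, 28.1 kcal/mol, are about the same.

One view of the pair remains, at the level of the optimised structures themselves. The barrier in electronic energy above the reactant at its lowest located minimum at B3LYP-D3(BJ)/def2-SVP in the gas phase for the trifluoromethyl member, 45.1 kcal/mol, is higher than that for the propyl member, 44.0 kcal/mol.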